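`Br[C:5]([CH:1]=[CH2:4])=[CH2:9].FC[CH:7]=[O:3]>>FC[C@H:7]1[CH2:4][CH:1]=[C:5](Br)[CH2:9][O:3]1`

`CN(C)C(=O)[C:5]([CH:1]=[CH2:4])=[CH2:9].FC[CH:7]=[O:3]>>CN(C)C(=O)[C:5]1=[CH:1][CH2:4][C@H:7](CF)[O:3][CH2:9]1`

The two reactions shown share their class: either one, taken from left to right as drawn, is a hetero-Diels-Alder reaction of a diene with a heterodienophile.

The single change between the two structures stands on C5: a bromine atom in the bromo member, a dimethylcarbamoyl group in the dimethylcarbamoyl member. The left-hand side of each reaction holds two molecules. One is the diene, a four-carbon chain with double bonds C4-C1 and C5-C9 that bears the changed group; the other is the heterodienophile, a two-carbon aldehyde with a double bond C7-O3 and a fluorine on the methylene attached to C7. The right-hand side of each holds one molecule, a six-membered ring of O3, C7, C4, C1, C5 and C9. In both members C4-C7 forms and C9-O3 forms, two new bonds that close the ring. C4-C1, C5-C9 and C7-O3 each drop to a single bond, and C1-C5 rises to a double bond. The changed group sits on C5 on both sides, an atom whose bonds change. On the left-hand side C5 is a diene carbon next to C9; on the right-hand side it is a carbon of the ring double bond, again next to C9. The bromine atom is bonded to C5 directly, the dimethylcarbamoyl group through its carbonyl carbon.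

The same structures, those optimised at B3LYP-D3(BJ)/def2-SVP, are used at both levels; either member's reaction energy is a difference between the separate, relaxed molecules of the two sides: right-hand side less left-hand side; gas phase and electronic energy are common to the four reaction energies; lower means more negative or less positive, and a lower member is named only where the two differ by more than 1.0 kcal/mol.

For the reaction energy at B3LYP/def2-SVP the calculation returns -26.1 kcal/mol for the bromo member and -28.4 kcal/mol for the dimethylcarbamoyl member: the dimethylcarbamoyl member is lower in reaction energy by 2.3 kcal/mol.

The reaction energies at B3LYP-D3(BJ)/def2-SVP are -31.2 kcal/mol (the bromo member) and -32.9 kcal/mol (the dimethylcarbamoyl member); the two differ by 1.7 kcal/mol, with the dimethylcarbamoyl member the lower.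

On paper, the dimethylcarbamoyl member's reaction forwards and the bromo member's backwards add up to an exchange, whose energy is the dimethylcarbamoyl member's reaction energy less the bromo member's.

From B3LYP/def2-SVP to B3LYP-D3(BJ)/def2-SVP, -5.1 kcal/mol is the shift of the bromo member's reaction energy and -4.5 kcal/mol that of the dimethylcarbamoyl member's: the difference goes from -2.3 kcal/mol to -1.7 kcal/mol, a change of 0.6 kcal/mol.

Within the class (1,499 counted pairs from 1,358 reactions), by size, reaction energies shift by 6.8 kcal/mol in the median and differences change by 0.4 kcal/mol; eight in ten differences change by no more than 1.3 kcal/mol; of 1,148 pairs with a lower member at B3LYP/def2-SVP, that member is still the lower at B3LYP-D3(BJ)/def2-SVP in 1,013, the other one in 6, and the call is too close in 129; this pair is one of the pairs counted for the class.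

In the case of one more pair from this class, the difference at B3LYP/def2-SVP serves as the estimate at B3LYP-D3(BJ)/def2-SVP, to within 1.3 kcal/mol eight times out of ten; the lower member stays the lower in 1,013 of 1,148 pairs that can be ranked; single reaction energies are shifted at least twice as much, 6.8 kcal/mol against 0.4 kcal/mol in the median; agreement between the two settings is counted; the accuracy of either level is a separate matter.

Held against that rule, this pair's difference changes by 0.6 kcal/mol, within the rule's 1.3 kcal/mol; the dimethylcarbamoyl member stays the lower member, at B3LYP/def2-SVP and at B3LYP-D3(BJ)/def2-SVP.

How often such an estimate holds was counted on some computed cases of the class; for further cases it may hold less often.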